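One structure at a time, then. I begin at the reactant end of the path, with the molecule as drawn: `[H]/N=[CH:3]/[N+:7](=[C:8](C)C)[C-:6](C)C>>[H]/N=[CH:3]/[C:8](C)(C)[N:7]=[C:6](C)C`.

I read the left side. N7 carries the formal positive charge and has three neighbours: C3, C6 and C8. C8 is double-bonded to N7 and bears two methyl groups. C6 carries the formal negative charge and bears two methyl groups as well. C3 has one hydrogen and is double-bonded to the imine nitrogen, which has a hydrogen of its own.

Now the right side. The atoms are the same, so this is a rearrangement. C3 sits on C8. C8 now has four single bonds, to its two methyl groups, to C3 and to N7. N7 has two neighbours, C6 and C8, and its double bond goes to C6. The formal charges are gone. C3 keeps its hydrogen and its imine nitrogen in both drawings. So that whole unit has moved from N7 to the neighbouring C8.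

That gives me my list. C8-C3 forms. C3-N7 breaks. C6-N7 rises to a double bond. The forming bond and the breaking bond both end at C3.

Two things are open. Where on the path does the transition state lie? And do C8-C3 and C3-N7 change together, or one after the other?

I fix my terms now. Barriers are counted from the minimum at the reactant end of the path; unless something else is named they are given in electronic energy, in the gas phase, at B3LYP-D3(BJ)/def2-SVP. Charges are IAO charges and bond orders are Wiberg bond orders in the IAO basis.

I go along the path and watch C3 between its two partners. At 26% of the stretch of the path in which the bonds change the electronic energy at B3LYP-D3(BJ)/def2-SVP in the gas phase is 11.9 kcal/mol above the minimum at the reactant end of the path, with C8-C3 at 1.97 Å (bond order 0.32), C3-N7 at 1.46 Å (0.88).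

Next I look for the top of the climb. The transition state lies at 40% of the stretch of the path in which the bonds change. I read both bonds at C3 again at that spot. At 40% of the stretch of the path in which the bonds change the electronic energy at B3LYP-D3(BJ)/def2-SVP in the gas phase is 14.6 kcal/mol above the minimum at the reactant end of the path, with C8-C3 at 1.75 Å (bond order 0.57), C3-N7 at 1.52 Å (0.77). That settles my first question: judged by how far the bond changes have come, the transition state is early. For the saddle point I write down a barrier in electronic energy above the minimum at the reactant end of the path at B3LYP-D3(BJ)/def2-SVP in the gas phase that comes to 14.6 kcal/mol. Beside it I set a barrier in electronic energy above the minimum at the reactant end of the path at ωB97M-V/def2-TZVP//B3LYP-D3(BJ)/def2-SVP in the gas phase that comes to 11.4 kcal/mol.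

Now the sequence of the two bonds. Along the path C8-C3 changes before C3-N7. C8-C3 reaches half of its change at 37% of the stretch of the path in which the bonds change, and C3-N7 reaches half of its change at 56% of that stretch.

I move on along the stretch and read the same two bonds once more. At 99% of the stretch of the path in which the bonds change the electronic energy at B3LYP-D3(BJ)/def2-SVP in the gas phase is 19.1 kcal/mol below the minimum at the reactant end of the path, with C8-C3 at 1.56 Å (bond order 0.92), C3-N7 at 2.13 Å (0.08). At 99% of that stretch the path is not yet at its end: the energy there lies 21.2 kcal/mol above the minimum at the product end of the path. The calculation gives the step a -40.3 kcal/mol reaction energy in electronic energy between the minima at the two ends of the path at B3LYP-D3(BJ)/def2-SVP in the gas phase. With the geometries unchanged, a better level, ωB97M-V/def2-TZVP, gives this step a reaction energy of -50.0 kcal/mol.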